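How high is the barrier of this step, and what do I allow for on a next step of its kind?

Start with what sits at the reacting atoms, and take the reaction as drawn: `c1ccc([C:2]#[N+:1][CH2-:7])cc1.c1coc(C[C:4]#[CH:9])n1>>c1ccc([C:2]2=[N:1][CH2:7][CH:9]=[C:4]2Cc2ncco2)cc1`. The step drawn here, read from left to right, is a 1,3-dipolar cycloaddition of a nitrile ylide to an alkyne. In the ylide, C2 carries a phenyl ring and is joined by a triple bond to N1, which bears the formal positive charge. N1 is bonded to C7, a carbon with two hydrogens and the formal negative charge. The alkyne partner is terminal: C9 carries one hydrogen, and C4 carries a methylene group that links it to an oxazole ring, at the ring carbon between oxygen and nitrogen. Two bonds form. C2-C4 joins the phenyl-bearing carbon of the ylide to the substituted alkyne carbon, and C7-C9 joins the methylene end of the ylide to the terminal alkyne carbon. What is new in the product is a five-membered ring of C2, N1, C7, C9 and C4, with no formal charge on any atom. In that ring, C2 bears the phenyl ring and a double bond to N1, C4 bears the oxazole-carrying methylene group and a double bond to C9, and C7 is a methylene group bonded to N1 and C9.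

Counted from the separated molecules: electronic energies, gas phase, geometries from B3LYP-D3(BJ)/def2-SVP throughout. +2.3 kcal/mol: by so much this step's barrier moves from B3LYP-D3(BJ)/def2-SVP, 2.3 kcal/mol, to B3LYP-D3(BJ)/def2-TZVP, 4.6 kcal/mol. The median move among 415 steps of its class computed alike is +1.6 kcal/mol; the middle eight tenths reach from +1.3 kcal/mol to +2.2 kcal/mol: this step lies over the upper end of that span. The B3LYP-D3(BJ)/def2-TZVP barrier of a next step computed alike is estimated from its B3LYP-D3(BJ)/def2-SVP barrier by adding the class's median, and 0.6 kcal/mol is the allowance: eight of ten or more of the steps counted came within the allowance. With no median added, this step's two barriers, 2.3 kcal/mol and 4.6 kcal/mol, are 2.3 kcal/mol apart; with the median added the sum reads 3.9 kcal/mol and misses by 0.7 kcal/mol: outside the allowance. This step is one of the 415 steps counted.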